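What happens to this ester in the step, and how high is its barrier?

Let us begin with the groups on the reacting atoms of the ester `C[C:5](=[O:2])[O:7][C@H:3](c1ccccc1F)[CH3:4]`. C3 carries four things: the ester oxygen O7, one hydrogen, the methyl carbon C4 and a benzene ring. That ring has a fluorine on the ring carbon next to the one joined to C3, and C3 is a stereocentre as drawn. C4 bears three hydrogens, and H4 is one of them. O7 links C3 to the carbonyl carbon C5, which bears the carbonyl oxygen O2 and a methyl group.

The whole step as drawn is `C[C:5](=[O:2])[O:7][C@H:3](c1ccccc1F)[CH3:4]>>C[C:5]([OH:2])=[O:7].Fc1ccccc1[CH:3]=[CH2:4]`. The step drawn here, read from left to right, is an ester pyrolysis (syn elimination of an acid from a carboxylic or carbonic ester).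

Now take the atoms that react. They are H4, O2, C5, O7, C3 and C4, and at the saddle point they form a ring of six atoms. The carbonyl oxygen O2 is the atom that takes up H4: H4-O2 forms and H4-C4 breaks. The other bond that breaks is C3-O7, which parts the acetate portion from the carbon bearing the benzene ring.

The products are acetic acid `C[C:5](=[O:7])[OH:2]` and ortho-fluorostyrene `[CH2:4]=[CH:3]c1ccccc1F`. New in the styrene is its vinyl group: C4-C3 rises to a double bond, C3 now bears the ring and one hydrogen, and C4 bears two hydrogens. New in the acid is its hydroxyl group on C5: C5-O2 drops to a single bond, and O7-C5 rises to a double bond.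

Barriers from the reactant at its lowest located minimum, in electronic energy, in the gas phase, on geometries optimised at B3LYP-D3(BJ)/def2-SVP. Between B3LYP-D3(BJ)/def2-SVP and B3LYP-D3(BJ)/def2-TZVP this step's barrier moves by -1.5 kcal/mol: from 43.7 kcal/mol to 42.2 kcal/mol. That move has a median of -1.1 kcal/mol in its class (151 steps computed alike) and runs from -1.7 kcal/mol to 0.0 kcal/mol in eight of ten: this step lies inside that span. The barrier at B3LYP-D3(BJ)/def2-SVP with the class's median added came within 1.1 kcal/mol of the barrier at B3LYP-D3(BJ)/def2-TZVP in eight of ten or more of these steps: allow for as much on a next step of the class. This step's own sum, 42.6 kcal/mol, misses its barrier at B3LYP-D3(BJ)/def2-TZVP by 0.4 kcal/mol: within the allowance; taken as it is, the barrier at B3LYP-D3(BJ)/def2-SVP misses that at B3LYP-D3(BJ)/def2-TZVP by 1.5 kcal/mol; this step is itself among the 151 steps counted. On the same geometries the more reliable ωB97M-V/def2-TZVP gives this step a barrier of 49.8 kcal/mol.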